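`Cl[C:3]1=[CH:9][CH:5]=[CH:8]C1.O=C[C:6](Br)=[CH2:4]`

Two carbon-carbon bonds have to be made in this step, C3-C4 and C8-C6, and none has to be broken outright. The diene `Cl[C:3]1=[CH:9][CH:5]=[CH:8]C1` is a five-membered ring that bears chlorine on C3, one terminus of the conjugated unit running from C3 through C9 and C5 to C8. Its partner `O=C[C:6](Br)=[CH2:4]` carries both bromine and the aldehyde group on C6, while C4 is an unsubstituted methylene end. In the drawn structures C3-C9, C5-C8 and C4-C6 each drop to a single bond, and C9-C5 rises to a double bond. The product `O=C[C@:6]1(Br)[CH2:4][C@@:3]2(Cl)[CH:9]=[CH:5][C@@H:8]1C2` is a bicyclic adduct with chlorine at the bridgehead C3 and with bromine and the aldehyde group on the quaternary C6.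

At the saddle point the reacting atoms form a ring of six atoms; the diene is s-cis, as its own ring requires, and the approach treated here is the exo one. The saddle point and the minima on both sides were optimised at B3LYP-D3(BJ)/def2-SVP, and every other level discussed below is a single point on those geometries.

What remains open is quantitative. How high is the barrier at the level of the geometries? What do the other levels give for the same stationary points, and how far does each stand from the first? On conventions, what follows is electronic energy at B3LYP-D3(BJ)/def2-SVP in the gas phase wherever nothing else is named, with each barrier counted from the separated molecules.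

For the exo cycloaddition the optimisation level yields a barrier of 4.8 kcal/mol in electronic energy above the separated molecules at B3LYP-D3(BJ)/def2-SVP in the gas phase. The first single point returns a barrier of 7.8 kcal/mol in electronic energy above the separated molecules at M06-2X/6-31G(d)//B3LYP-D3(BJ)/def2-SVP in the gas phase. The next level considered affords a barrier of 9.5 kcal/mol in electronic energy above the separated molecules at ωB97X-D/def2-SVP//B3LYP-D3(BJ)/def2-SVP in the gas phase. Its counterpart in another basis set has a barrier of 13.8 kcal/mol in electronic energy above the separated molecules at ωB97X-D/def2-TZVP//B3LYP-D3(BJ)/def2-SVP in the gas phase. The remaining level assigns the step a barrier of 11.7 kcal/mol in electronic energy above the separated molecules at ωB97M-V/def2-TZVP//B3LYP-D3(BJ)/def2-SVP in the gas phase.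

The reaction energies are taken in the same order. At the optimisation level the adduct is reached with a -29.8 kcal/mol reaction energy in electronic energy between the separate, relaxed molecules of the two sides at B3LYP-D3(BJ)/def2-SVP in the gas phase. The single points then provide a -35.5 kcal/mol reaction energy in electronic energy between the separate, relaxed molecules of the two sides at M06-2X/6-31G(d)//B3LYP-D3(BJ)/def2-SVP in the gas phase and a -35.5 kcal/mol reaction energy in electronic energy between the separate, relaxed molecules of the two sides at ωB97X-D/def2-SVP//B3LYP-D3(BJ)/def2-SVP in the gas phase. The two remaining entries are a -29.0 kcal/mol reaction energy in electronic energy between the separate, relaxed molecules of the two sides at ωB97X-D/def2-TZVP//B3LYP-D3(BJ)/def2-SVP in the gas phase and a -32.7 kcal/mol reaction energy in electronic energy between the separate, relaxed molecules of the two sides at ωB97M-V/def2-TZVP//B3LYP-D3(BJ)/def2-SVP in the gas phase.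

The shifts of the barrier can now be stated, for this saddle point alone. Set against B3LYP-D3(BJ)/def2-SVP, M06-2X/6-31G(d)//B3LYP-D3(BJ)/def2-SVP raises the barrier, counted from the separated molecules, by 3.1 kcal/mol, both in electronic energy in the gas phase. Set against B3LYP-D3(BJ)/def2-SVP, ωB97X-D/def2-SVP//B3LYP-D3(BJ)/def2-SVP raises the barrier, counted from the separated molecules, by 4.7 kcal/mol, both in electronic energy in the gas phase. Set against B3LYP-D3(BJ)/def2-SVP, ωB97X-D/def2-TZVP//B3LYP-D3(BJ)/def2-SVP raises the barrier, counted from the separated molecules, by 9.0 kcal/mol, both in electronic energy in the gas phase. Set against B3LYP-D3(BJ)/def2-SVP, ωB97M-V/def2-TZVP//B3LYP-D3(BJ)/def2-SVP raises the barrier, counted from the separated molecules, by 7.0 kcal/mol, both in electronic energy in the gas phase.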